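How high is the barrier of the step `CC(=O)O[C:6]1=[CH:3][C:5](=O)[C@@H:1]1Cl>>CC(=O)O/[C:6]([CH:3]=[C:5]=O)=[CH:1]\Cl`, and how far does that number differ from one level of theory to another?

C5-C1 is the one bond that breaks, and no new pair of atoms is joined. C5-C3 rises to a double bond, C6-C1 rises to a double bond, and C3-C6 drops to a single bond. The reactant holds a four-membered ring of C1, C3, C5 and C6, with the chlorine on C1, the acetoxy group on C6 and the carbonyl oxygen on C5. The product is an open chain in which each of these atoms keeps its group. The step drawn here, read from left to right, is an electrocyclic ring opening of a cyclobutenone to a vinylketene.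

The saddle point and the minima on both sides were optimised at B3LYP-D3(BJ)/def2-SVP, and each other level named below is a single point on those geometries. Three questions are open. How high does the saddle point stand above the reactant at the level of the geometries? What energy separates the two sides of the step? And what does each single-point level give for this same saddle point?

Energies are given in electronic energy at B3LYP-D3(BJ)/def2-SVP in the gas phase, unless something else is named, and a barrier is counted from the reactant at its lowest located minimum. For the opening of the ring in `CC(=O)OC1=CC(=O)[C@@H]1Cl`, the calculation gives a 21.3 kcal/mol barrier in electronic energy above the reactant at its lowest located minimum at B3LYP-D3(BJ)/def2-SVP in the gas phase. For the product `CC(=O)O/C(C=C=O)=C\Cl` there is a -0.4 kcal/mol reaction energy in electronic energy between the separate, relaxed molecules of the two sides at B3LYP-D3(BJ)/def2-SVP in the gas phase.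

Take the basis set next. On those geometries, the calculation yields a 21.7 kcal/mol barrier in electronic energy above the reactant at its lowest located minimum at B3LYP-D3(BJ)/6-31G(d)//B3LYP-D3(BJ)/def2-SVP in the gas phase. For the two sides of the step there is a 2.1 kcal/mol reaction energy in electronic energy between the separate, relaxed molecules of the two sides at B3LYP-D3(BJ)/6-31G(d)//B3LYP-D3(BJ)/def2-SVP in the gas phase. How large is the shift in the barrier? In electronic energy in the gas phase, the change from B3LYP-D3(BJ)/def2-SVP to B3LYP-D3(BJ)/6-31G(d)//B3LYP-D3(BJ)/def2-SVP moves the barrier, counted from the reactant at its lowest located minimum, by 0.4 kcal/mol, which counts as about the same.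

Now the functional and the basis set both change. On the same geometries, the calculation arrives at a 24.8 kcal/mol barrier in electronic energy above the reactant at its lowest located minimum at M06-2X/6-311+G(d,p)//B3LYP-D3(BJ)/def2-SVP in the gas phase. The two sides of the step come out with a 1.6 kcal/mol reaction energy in electronic energy between the separate, relaxed molecules of the two sides at M06-2X/6-311+G(d,p)//B3LYP-D3(BJ)/def2-SVP in the gas phase. Which way does the barrier shift here? In electronic energy in the gas phase, the change from B3LYP-D3(BJ)/def2-SVP to M06-2X/6-311+G(d,p)//B3LYP-D3(BJ)/def2-SVP raises the barrier, counted from the reactant at its lowest located minimum, by 3.5 kcal/mol.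

One more level remains, again with another functional and another basis set. On the same geometries, its result for the saddle point is a 25.2 kcal/mol barrier in electronic energy above the reactant at its lowest located minimum at ωB97X-D/def2-TZVP//B3LYP-D3(BJ)/def2-SVP in the gas phase. Its result for the two sides is a 2.7 kcal/mol reaction energy in electronic energy between the separate, relaxed molecules of the two sides at ωB97X-D/def2-TZVP//B3LYP-D3(BJ)/def2-SVP in the gas phase. What is the shift in this case? In electronic energy in the gas phase, the change from B3LYP-D3(BJ)/def2-SVP to ωB97X-D/def2-TZVP//B3LYP-D3(BJ)/def2-SVP raises the barrier, counted from the reactant at its lowest located minimum, by 3.8 kcal/mol.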